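Notes to self on one step, drawn with its labels: `COc1ccc([C:5]#[N+:3][CH2-:7])cc1.CC(=O)[C:4]#[CH:8]>>COc1ccc([C:5]2=[N:3][CH2:7][C:4](C(C)=O)=[CH:8]2)cc1`. The step drawn here, read from left to right, is a 1,3-dipolar cycloaddition of a nitrile ylide to an alkyne.

Bonds to make: C5-C8 and C7-C4, both new on the product side and absent from the two starting molecules. No bond is drawn as breaking outright; what is gone is a share of two multiple bonds. C8-C4 is a triple bond on the left and a double bond on the right. The carbon-nitrogen bond at C5 is likewise drawn triple on the left and double on the right.

The left side has two molecules. `[CH2-:7][N+:3]#[C:5]c1ccc(OC)cc1` is the nitrile ylide. Its C5 carries a para-methoxyphenyl ring and is joined to N3, which bears the formal plus charge. N3 is joined to C7, a methylene carbon with the formal minus charge. The partner, `[CH:8]#[C:4]C(C)=O`, is an alkyne with an acetyl group on one end: C4 carries that group and C8 carries one hydrogen.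

The right side has one molecule, `COc1ccc([C:5]2=[N:3][CH2:7][C:4](C(C)=O)=[CH:8]2)cc1`, with no formal charges. Its new ring is five-membered, with four carbons and one nitrogen. The ring order is C5, N3, C7, C4, C8, and back to C5. The pairing in the drawing is specific: the methylene carbon C7 is bonded to the acetyl-bearing C4, and the aryl-bearing C5 is bonded to the hydrogen-bearing C8. N3 ends up as an imine nitrogen inside the ring, with its double bond to C5 and its single bond to C7.

By reaction energy is meant the difference between the separate, relaxed molecules of the two sides; electronic energies in the gas phase are used throughout; one set of geometries, optimised at B3LYP-D3(BJ)/def2-SVP, serves both levels. This step's reaction energy reads -98.2 kcal/mol at B3LYP-D3(BJ)/def2-SVP and -100.4 kcal/mol at ωB97M-V/def2-TZVP: a shift of -2.2 kcal/mol. Over 296 counted steps of this class, the shift has its median at -2.9 kcal/mol; -4.5 kcal/mol to -2.2 kcal/mol holds eight of ten; among those counted, this step lies at the upper end of that span. Given a further step of the class, the reaction energy at ωB97M-V/def2-TZVP is estimated as the one at B3LYP-D3(BJ)/def2-SVP less 2.9 kcal/mol, allowing 1.6 kcal/mol, that span's farthest reach from its median; the margin is on the shift between the two levels alone, not on how accurate either level is. Applied to this step, the rule turns -98.2 kcal/mol into -101.1 kcal/mol (less 2.9 kcal/mol), where ωB97M-V/def2-TZVP gives -100.4 kcal/mol; 0.7 kcal/mol apart, inside the margin.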